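Take the step `CC[C@:6]1(C=O)[CH2:8][C:7](=O)[O:5]1>>CC[C:6](C=O)=[O:5].O=[C:7]=[CH2:8]` and look at what sits on the reacting atoms. C6 carries an ethyl group and a formyl group, and it is bonded to O5 and to C8. C8 is a methylene carbon. C7 is a carbonyl carbon, bonded to C8 and to O5. So O5, C6, C8 and C7 make a four-membered ring, and you can see an ester group built into that ring. As drawn, from left to right, this step is a [2+2] cycloreversion of a beta-lactone to a ketene and a carbonyl compound.

What has to change? C8-C6 breaks and O5-C7 breaks. C8-C7 rises to a double bond, which gives you the ketene. C6-O5 rises to a double bond, which gives you a ketone carbonyl beside the formyl group.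

The saddle point and the minima on both sides were optimised at B3LYP-D3(BJ)/def2-SVP, and every other level here is a single point on those geometries. So here are your questions. How high is the barrier at each level? How far apart do the levels put it? And what does the reaction energy come to at each of them? Keep those open for a moment.

Before any number, note that what follows is electronic energy at B3LYP-D3(BJ)/def2-SVP in the gas phase wherever nothing else is named, with each barrier counted from the reactant at its lowest located minimum.

Start with the shifts, one level at a time. What does the first single point do? Set against B3LYP-D3(BJ)/def2-SVP, B3LYP/6-31G(d)//B3LYP-D3(BJ)/def2-SVP moves the barrier, counted from the reactant at its lowest located minimum, by 0.1 kcal/mol, which counts as about the same, both in electronic energy in the gas phase. And the second? Set against B3LYP-D3(BJ)/def2-SVP, B3LYP-D3(BJ)/def2-TZVP//B3LYP-D3(BJ)/def2-SVP lowers the barrier, counted from the reactant at its lowest located minimum, by 3.0 kcal/mol, both in electronic energy in the gas phase. Now take the third: set against B3LYP-D3(BJ)/def2-SVP, M06-2X/6-31G(d)//B3LYP-D3(BJ)/def2-SVP raises the barrier, counted from the reactant at its lowest located minimum, by 7.1 kcal/mol, both in electronic energy in the gas phase. What about the fourth? Set against B3LYP-D3(BJ)/def2-SVP, ωB97M-V/def2-TZVP//B3LYP-D3(BJ)/def2-SVP raises the barrier, counted from the reactant at its lowest located minimum, by 5.1 kcal/mol, both in electronic energy in the gas phase. That leaves one: set against B3LYP-D3(BJ)/def2-SVP, ωB97X-D/6-311+G(d,p)//B3LYP-D3(BJ)/def2-SVP raises the barrier, counted from the reactant at its lowest located minimum, by 6.6 kcal/mol, both in electronic energy in the gas phase.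

Now for the barriers themselves, in the same order of levels. Where do they stand? Keeping the structures of the saddle point and of the minima on both sides as B3LYP-D3(BJ)/def2-SVP gave them, the barrier in electronic energy above the reactant at its lowest located minimum in the gas phase is 52.1 kcal/mol at B3LYP-D3(BJ)/def2-SVP, 52.0 kcal/mol at B3LYP/6-31G(d), 49.1 kcal/mol at B3LYP-D3(BJ)/def2-TZVP, 59.2 kcal/mol at M06-2X/6-31G(d), 57.2 kcal/mol at ωB97M-V/def2-TZVP and 58.7 kcal/mol at ωB97X-D/6-311+G(d,p).

Last, turn to the step as a whole, with the separated molecules on each side, and keep the same order. You begin with a reaction energy of 29.6 kcal/mol in electronic energy between the separate, relaxed molecules of the two sides at B3LYP-D3(BJ)/def2-SVP in the gas phase. For the next two, the calculation arrives at a reaction energy of 26.0 kcal/mol in electronic energy between the separate, relaxed molecules of the two sides at B3LYP/6-31G(d)//B3LYP-D3(BJ)/def2-SVP in the gas phase and then a reaction energy of 23.9 kcal/mol in electronic energy between the separate, relaxed molecules of the two sides at B3LYP-D3(BJ)/def2-TZVP//B3LYP-D3(BJ)/def2-SVP in the gas phase. The remaining three give a reaction energy of 34.7 kcal/mol in electronic energy between the separate, relaxed molecules of the two sides at M06-2X/6-31G(d)//B3LYP-D3(BJ)/def2-SVP in the gas phase, a reaction energy of 30.2 kcal/mol in electronic energy between the separate, relaxed molecules of the two sides at ωB97M-V/def2-TZVP//B3LYP-D3(BJ)/def2-SVP in the gas phase and a reaction energy of 29.7 kcal/mol in electronic energy between the separate, relaxed molecules of the two sides at ωB97X-D/6-311+G(d,p)//B3LYP-D3(BJ)/def2-SVP in the gas phase.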